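The reactant `C[C:9]1(N)[CH2:5][NH:3][C:2]1=O` is a ring of four atoms as drawn. C9 carries a methyl group and an amino group and is bonded to the carbonyl carbon C2 and to the methylene carbon C5. N3, which bears one hydrogen, links C2 and C5.

Which bonds must change to reach `[CH2:5]=[C:9](C)N` and `[NH:3]=[C:2]=O`? C9-C2 breaks and C5-N3 breaks. C9-C5 rises to a double bond, and N3-C2 rises to a double bond. With labels the step is `C[C:9]1(N)[C:2](=O)[NH:3][CH2:5]1>>C[C:9](N)=[CH2:5].O=[C:2]=[NH:3]`.

What does the saddle point look like? There the reacting atoms C9, C2, N3 and C5 form a ring of four atoms. Its geometry, and the geometries of the minima on both sides, were optimised at B3LYP-D3(BJ)/def2-SVP; the other levels are single points on these geometries.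

How high is the climb, and how does its value depend on the level at which it is evaluated? A convention comes before any energy: barriers are counted from the minimum at the reactant end of the path; unless something else is named they are given in electronic energy, in the gas phase, at B3LYP-D3(BJ)/def2-SVP.

What does going to the next level do to the number? According to the calculation, in electronic energy in the gas phase, the change from B3LYP-D3(BJ)/def2-SVP to M06-2X/def2-TZVP//B3LYP-D3(BJ)/def2-SVP raises the barrier, counted from the minimum at the reactant end of the path, by 3.6 kcal/mol.

And the remaining level? Here, in electronic energy in the gas phase, the change from B3LYP-D3(BJ)/def2-SVP to ωB97M-V/def2-TZVP//B3LYP-D3(BJ)/def2-SVP raises the barrier, counted from the minimum at the reactant end of the path, by 3.4 kcal/mol.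

What are the barriers themselves, level by level? For this ring cleavage, the barrier in electronic energy above the minimum at the reactant end of the path in the gas phase, always with the saddle point and the minima on both sides as optimised at B3LYP-D3(BJ)/def2-SVP, comes to 52.6 kcal/mol at B3LYP-D3(BJ)/def2-SVP, 56.2 kcal/mol at M06-2X/def2-TZVP and 56.0 kcal/mol at ωB97M-V/def2-TZVP.

Where do the two fragments end up in energy against the reactant? The geometry's own level yields a -1.4 kcal/mol reaction energy in electronic energy between the minima at the two ends of the path at B3LYP-D3(BJ)/def2-SVP in the gas phase. The next level in the sequence has a -1.3 kcal/mol reaction energy in electronic energy between the minima at the two ends of the path at M06-2X/def2-TZVP//B3LYP-D3(BJ)/def2-SVP in the gas phase. The remaining single points come out as a 0.9 kcal/mol reaction energy in electronic energy between the minima at the two ends of the path at ωB97M-V/def2-TZVP//B3LYP-D3(BJ)/def2-SVP in the gas phase.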